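Notes to self, one reaction step. What the forecaster could see: the structures, which bonds change, the level, the medium and what was asked. What it could not see: any number of the calculation.

The step as drawn is `CS(=O)(=O)[C:5]([CH:9]=[CH2:1])=[CH2:8].CC/[CH:4]=[N:2]/C>>CC[C@H:4]1[CH2:8][C:5](S(C)(=O)=O)=[CH:9][CH2:1][N:2]1C`.

The step drawn here, read from left to right, is a hetero-Diels-Alder reaction of a diene with a heterodienophile.

Partner A is `[CH2:1]=[CH:9][C:5](=[CH2:8])S(C)(=O)=O`, which bears C1, C5, C8 and C9, and partner B is `CC/[CH:4]=[N:2]/C`, which bears N2 and C4.

Reading the drawing: C1 and C8 are the two ends of the diene, C5 carries the methylsulfonyl group, C4 carries an ethyl group and N2 a methyl group. C8-C4 and C1-N2 are the two new bonds, so a six-membered ring closes. In the product C5-C9 is the ring double bond, while C8-C5, C9-C1 and C4-N2 are single bonds.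

The forecaster reasoned that the sulfonyl group would leave the diene electron-poor. It reasoned that C8 would be the most electrophilic end of the diene, and that partner B would offer a nucleophilic nitrogen and an electrophilic carbon. The forecaster argued that this pairing would put the nitrogen onto C1 and would force the two electrophilic carbons C4 and C8 to meet. It expected C1-N2 to be well developed at the transition state and C8-C4 to remain long. The forecaster judged that neither partner would be activated toward the other. A neutral partner B should be a weak dienophile, and bringing two molecules together should carry the usual entropic cost. The forecaster inferred its barrier from those points. It pictured the transition state as central, since one bond would be fairly developed and the other barely begun. The diene should have only partly flattened into the ring.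

Now the calculation. The path has a single stage. The saddle point is the endo one, and the reacting atoms form a ring of six atoms.

How long are the new contacts there? For the carbon-carbon contact, the optimised structure has a C8-C4 distance of 2.27 Å at the transition state, against a C8-C4 distance of 1.55 Å at the product end of the path. The blind forecast of 2.50 Å for C8-C4 at the transition state came out 0.23 Å too long. On the nitrogen side, the same structure has a C1-N2 distance of 2.00 Å, against a C1-N2 distance of 1.45 Å at the product end of the path. The blind forecast of 2.10 Å for C1-N2 at the transition state came out 0.10 Å too long, which counts as a hit.

Bonding next: the bond orders are of Wiberg's kind, in the IAO basis and the charges are IAO charges, at B3LYP-D3(BJ)/def2-SVP. For the pair being made, the saddle point carries C8-C4 with a bond order of 0.33 at the transition state and C1-N2 with a bond order of 0.47. Along the diene backbone it has C8-C5 with a bond order of 1.47, C5-C9 with a bond order of 1.38 and C9-C1 with a bond order of 1.41. The carbon-nitrogen link of partner B stands as C4-N2 with a bond order of 1.52. How far have the new bonds come? C8-C4 has made 34% of its change in bond order, and C1-N2 has made 46% of its change in bond order. The two forming bonds have made 40% of their change in bond order on average. The blind forecast that the transition state would be central does not hold: the saddle point is early.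

What passes between the molecules at that point? In the calculation, partner B has given up 0.08 e of charge at the transition state, and partner A has taken up 0.08 e of charge at the transition state. The frontier orbitals start with the HOMO of partner A at -7.4 eV at B3LYP-D3(BJ)/def2-SVP and the LUMO of partner A at -1.8 eV at B3LYP-D3(BJ)/def2-SVP. Next to them stand the HOMO of partner B at -6.7 eV at B3LYP-D3(BJ)/def2-SVP and the LUMO of partner B at 0.0 eV at B3LYP-D3(BJ)/def2-SVP. Which orbital pairing has the narrow gap? The gap from the HOMO of partner A to the LUMO of partner B at B3LYP-D3(BJ)/def2-SVP, 7.4 eV, is larger than the gap from the HOMO of partner B to the LUMO of partner A at B3LYP-D3(BJ)/def2-SVP, 4.9 eV.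

Now to the cost side: energies are given in free energy (low modes after Grimme, 1 atm) at ωB97M-V/def2-TZVP//B3LYP-D3(BJ)/def2-SVP in the gas phase and a barrier is counted from the separated molecules, unless something else is named. Pulling each partner into its transition-state shape has a price: the electronic distortion energy of partner A at B3LYP-D3(BJ)/def2-SVP in the gas phase, 25.2 kcal/mol, is larger than that of partner B, 9.9 kcal/mol. Against that stands an electronic interaction energy of -20.4 kcal/mol between the two distorted partners at the transition state at B3LYP-D3(BJ)/def2-SVP in the gas phase. The step as a whole comes with a -16.8 kcal/mol reaction energy between the separate, relaxed molecules of the two sides, in free energy (low modes after Grimme, 1 atm) at ωB97M-V/def2-TZVP//B3LYP-D3(BJ)/def2-SVP in the gas phase.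

How high is the climb? Start from the electronic energy, where the calculation has a barrier that comes to 14.8 kcal/mol above the separated molecules, in electronic energy at B3LYP-D3(BJ)/def2-SVP in the gas phase. The free-energy figure is a barrier that comes to 38.3 kcal/mol above the separated molecules, in free energy (low modes after Grimme, 1 atm) at ωB97M-V/def2-TZVP//B3LYP-D3(BJ)/def2-SVP in the gas phase. The blind forecast of 29.0 kcal/mol for the barrier in free energy (low modes after Grimme, 1 atm) above the separated molecules at ωB97M-V/def2-TZVP//B3LYP-D3(BJ)/def2-SVP in the gas phase came out 9.3 kcal/mol too low.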